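`C=C/[CH:7]=[N+:4](/C)[CH2-:5].C[Se][CH:9]=[CH2:3]>>C=C[C@H:7]1[N:4](C)[CH2:5][CH2:3][C@H:9]1[Se]C`

`C=C/[CH:7]=[N+:4](/C)[CH2-:5].N#CC[CH:9]=[CH2:3]>>C=C[C@@H:7]1[N:4](C)[CH2:5][CH2:3][C@@H:9]1CC#N`

One class holds both reactions shown: taken from left to right as drawn, either one is a 1,3-dipolar cycloaddition of an azomethine ylide to an alkene.

The azomethine ylide is common to the methylseleno member and the cyanomethyl member: in both, C7 is joined by a double bond to N4, which bears the formal positive charge, and N4 is joined to C5, which bears the formal negative charge. On the left-hand side of each reaction, this ylide stands beside a separate alkene with its double bond between C9 and C3. On the right-hand side stands a single molecule, a saturated ring of five atoms running through C7, N4, C5, C3 and C9. That ring has two new bonds, C7-C9 and C5-C3, in both members. No link between two atoms is gone. C9-C3 drops to a single bond, C7-N4 drops to a single bond, and both formal charges are gone.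

The one group that is changed stands on C9, on both sides of each reaction. In the methylseleno member, C9 carries a selenium atom, which bears a methyl group. In the cyanomethyl member, C9 carries a methylene carbon, which bears the cyano group. Each group is thus bonded directly to an atom that gains a new bond, and in the ring that atom is the neighbour of C7 and C3.

The same structures, optimised at B3LYP-D3(BJ)/def2-SVP, are used for both kinds of energy, and the harmonic frequencies come from that level; neither the level nor the medium changes: each number is a reaction energy at B3LYP-D3(BJ)/def2-SVP in the gas phase; which member has the lower, that is the more negative, reaction energy is said only for differences above 1.0 kcal/mol; for both members the reaction energy is taken between the separate, relaxed molecules of the two sides, right-hand side less left-hand side; in the free energies the temperature is 298.15 K and each molecule is an ideal gas at 1 atm; a product that is one molecule has less free motion than the two reactants had, and only the free energy counts that loss of entropy.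

In electronic energy the methylseleno member shows a reaction energy of -58.5 kcal/mol, the cyanomethyl member one of -61.7 kcal/mol, so that the cyanomethyl member lies 3.2 kcal/mol lower.

For the reaction energy in free energy the calculation returns -40.1 kcal/mol for the methylseleno member and -42.8 kcal/mol for the cyanomethyl member; the difference comes to 2.7 kcal/mol, and the lower value belongs to the cyanomethyl member.

The difference, the cyanomethyl member's reaction energy less the methylseleno member's, is what a formal exchange would cost or give: the cyanomethyl member's reaction forwards together with the methylseleno member's backwards.

The methylseleno member's reaction energy shifts by +18.4 kcal/mol between electronic energy and free energy; the cyanomethyl member's shifts by +18.9 kcal/mol: the difference goes from -3.2 kcal/mol to -2.7 kcal/mol, a change of 0.5 kcal/mol.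

Within the class (381 counted pairs from 354 reactions), signs aside, the median is 18.6 kcal/mol for a reaction energy's shift and 0.5 kcal/mol for a difference's change, and 1.0 kcal/mol bounds the change in eight pairs out of ten; a lower member can be named in electronic energy in 298 pairs: in free energy the same member is lower in 278, the other in none, and the call is too close in 20; this pair was itself counted.

For one more pair from the class, the difference in electronic energy serves as the estimate in free energy, to within 1.0 kcal/mol eight times out of ten; the lower member stays the lower in 278 of 298 pairs that can be ranked; for a single reaction energy the median shift is 18.6 kcal/mol, two times the difference's 0.5 kcal/mol or more; the counts compare one setting with the other and give no verdict on the harmonic treatment.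

Carried over unchanged, this pair's difference would be off by 0.5 kcal/mol, within the 1.0 kcal/mol allowed; in electronic energy as in free energy, the lower reaction energy belongs to the cyanomethyl member.

How often such an estimate holds was counted on some computed cases of the class; for further cases it may hold less often.

On the same geometries the more reliable ωB97M-V/def2-TZVP gives electronic reaction energies of -66.1 kcal/mol for the methylseleno member and -69.6 kcal/mol for the cyanomethyl member.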